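`c1ccc([C:6]#[N+:5][CH2-:3])cc1.Fc1c(F)c(F)c([C:7]#[CH:4])c(F)c1F`

Both reactions start from the same partner, `c1ccc([C:6]#[N+:5][CH2-:3])cc1`, in which the methylene end C3 is bonded to N5, and N5 to C6, the carbon that carries the phenyl ring. Both take up this partner across the triple bond of a terminal alkyne, between C7 and C4, with the hydrogen on C4. Two bonds form, C6-C7 and C3-C4. The product, drawn here for the pentafluorophenyl member as `Fc1c(F)c(F)c([C:7]2=[CH:4][CH2:3][N:5]=[C:6]2c2ccccc2)c(F)c1F`, has a five-membered ring joined to both aryl groups.

The one change is the group on C7: pentafluorophenyl in `[CH:4]#[C:7]c1c(F)c(F)c(F)c(F)c1F`, 3,5-difluorophenyl in `[CH:4]#[C:7]c1cc(F)cc(F)c1`. The varied group is bonded directly to C7, an atom that gains a bond, and C4, the neighbour of C7, gains one as well. The fluorine atoms themselves stand on the ring, away from the reacting atoms. Three questions are open. What does this change do to the barrier? What does each transition state look like at the two new bonds and at the reacting atoms? Where does each step end?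

What follows is electronic energy at ωB97M-V/def2-TZVP on geometries from B3LYP-D3(BJ)/def2-SVP in the gas phase wherever nothing else is named, with each barrier counted from the separated molecules. For the barrier itself, going from the pentafluorophenyl member to the 3,5-difluorophenyl member raises the barrier in electronic energy above the separated molecules at ωB97M-V/def2-TZVP//B3LYP-D3(BJ)/def2-SVP in the gas phase by 3.1 kcal/mol, from 4.1 kcal/mol to 7.2 kcal/mol.

Now the two transition states, each taken in turn. By bond order is meant the Wiberg bond order in the IAO basis, by charge the IAO charge, at B3LYP-D3(BJ)/def2-SVP. As for the position of the saddle point along the path, the transition state is early in both members. The bond to ask about next is C6-C7, which reaches the carbon bearing the varied group. How does it stand against C3-C4? At the transition state of the 3,5-difluorophenyl member, C6-C7 is less advanced than C3-C4. Across the pair, the two members are about the same in the mean share of their change in bond order that the two forming bonds have made, the charge on C6, the charge on C3, the charge on C7 and the synchronicity, all at the transition state.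

One reacting atom stands outside that comparison: C4, the atom that bonds to C3. The optimised structures show a charge of -0.20 e on C4 at the transition state of the pentafluorophenyl member, beside a charge of -0.22 e on C4 at the transition state of the 3,5-difluorophenyl member.

Where does each step end? The reaction energy in electronic energy between the separate, relaxed molecules of the two sides at ωB97M-V/def2-TZVP//B3LYP-D3(BJ)/def2-SVP in the gas phase for the pentafluorophenyl member, -97.2 kcal/mol, is lower than that for the 3,5-difluorophenyl member, -95.8 kcal/mol.

For a second view of the two barriers, the barrier in electronic energy above the separated molecules at B3LYP-D3(BJ)/def2-SVP in the gas phase for the pentafluorophenyl member, -2.1 kcal/mol, is lower than that for the 3,5-difluorophenyl member, 1.4 kcal/mol.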